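`C1C[C:4](=[O+:1][O-:6])C1.Brc1ccc(C[SH:9])cc1`

C4 belongs to a cyclobutane ring and is doubly bonded to O1, which bears the formal positive charge and carries the terminal O6 with the formal negative charge. S9 carries H9 and a methylene group, and the benzene ring on that methylene has a bromine atom in the para position. The reaction as drawn is `C1C[C:4](=[O+:1][O-:6])C1.Brc1ccc(C[SH:9])cc1>>Brc1ccc(C[S:9][C:4]2([O:1][OH:6])CCC2)cc1`. As drawn, from left to right, this step is an addition of the S-H bond of a single thiol molecule across a carbonyl oxide, computed in the gas phase. Partner A is `[O-:6][O+:1]=[C:4]1CCC1`, which bears O1, C4 and O6, and partner B is `[SH:9]Cc1ccc(Br)cc1`, which bears H9 and S9.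

Reading the two sides against each other, two bonds form, C4-S9 and O6-H9, and one breaks, S9-H9. C4-O1 drops to a single bond. H9 moves from sulfur to the terminal oxygen, and sulfur attaches to the ring carbon. Charges are IAO charges and bond orders are Wiberg bond orders in the IAO basis, at B3LYP-D3(BJ)/def2-SVP. What does the saddle point look like, how far has each of the three bonds come there, and do the two bonds at H9 change in concert?

The optimised structure has 2.77 Å for C4-S9 and 1.49 Å for O6-H9 and 1.48 Å for S9-H9 at the transition state. For scale, the minima on either side of it have a C4-S9 distance of 1.86 Å and an O6-H9 distance of 0.98 Å at the product end of the path, and an S9-H9 distance of 1.37 Å at the reactant end of the path. On the scale of bond order, C4-S9 stands at 20% of its change in bond order at the transition state, O6-H9 stands at 25% of its change in bond order, and S9-H9 stands at 23% of its change in bond order. The three forming and breaking bonds have made 23% of their change in bond order on average, and this is an early transition state. As for the two bonds at H9, along the path O6-H9 and S9-H9 change together, and at the transition state, O6-H9 and S9-H9 are about equally far along. Over the whole reaction coordinate, the path has a single stage, and the step has a synchronicity of 0.94 at the transition state.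

What happens to the charges around the moving hydrogen? The path starts with -0.48 e on O6 at the reactant end of the path, -0.11 e on S9 and 0.11 e on H9. The saddle point carries -0.43 e on O6 at the transition state, -0.16 e on S9 and 0.15 e on H9.

What does it cost to bend each partner into this shape, and what does their contact return? The setting, unless another is named: electronic energy, ωB97M-V/def2-TZVP//B3LYP-D3(BJ)/def2-SVP, the gas phase, with a barrier measured from the complex of the two partners. For the bending, the electronic distortion energy of partner A at B3LYP-D3(BJ)/def2-SVP in the gas phase, 6.1 kcal/mol, and that of partner B, 5.5 kcal/mol, are about the same. The contact brings an electronic interaction energy of -25.7 kcal/mol between the two distorted partners at the transition state at B3LYP-D3(BJ)/def2-SVP in the gas phase. How high is the barrier? The calculation gives a 5.6 kcal/mol barrier at ωB97M-V/def2-TZVP//B3LYP-D3(BJ)/def2-SVP in the gas phase, in electronic energy, above the complex of the two partners. Where does the step end? The path closes with a reaction energy of -36.3 kcal/mol at ωB97M-V/def2-TZVP//B3LYP-D3(BJ)/def2-SVP in the gas phase, in electronic energy, between the minima at the two ends of the path.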